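What happens at the labelled atoms in `[N-:2]=[N+:1]=[O:4].C[C:5]#[C:3]Cc1ccccc1>>C[c:5]1[o:4][n:1][n:2][c:3]1Cc1ccccc1`, and what does the calculation give for the barrier of this step?

The step drawn here, read from left to right, is a 1,3-dipolar cycloaddition of nitrous oxide to an alkyne.

Two bonds have to be made, O4-C5 and N2-C3, and no atom has to part from its partner. Nitrous oxide is the chain N2, N1, O4, with N1 at its centre and N2 and O4 at its ends. Both O4-N1 and N1-N2 are drawn as double bonds, with the formal negative charge on N2 and the formal positive charge on N1. The alkyne is an internal one, and C5-C3 is drawn as its triple bond. C5 carries a methyl group, and C3 carries a benzyl group, a methylene joined to a phenyl ring. Neither alkyne carbon bears a hydrogen. The product is a five-membered ring with no formal charge, its atoms in the order O4, N1, N2, C3, C5, with the methyl group on C5, beside O4, and the benzyl group on C3, beside N2.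

One level serves throughout, B3LYP-D3(BJ)/def2-SVP, and the energies are electronic; a barrier is counted from the separated molecules; no structure was relaxed in a solvent model: each such model acts on the gas-phase geometries as they are. For this step the calculation gives a barrier of 23.0 kcal/mol in the gas phase and of 24.6 kcal/mol in a conductor-like polarizable continuum model of acetonitrile: a change of +1.6 kcal/mol. Among the steps counted for the class, 99 in all, the same change of medium shifts the barrier by +1.7 kcal/mol in the median, and by +1.3 kcal/mol to +2.3 kcal/mol in eight of ten; this step is one of the counted; it lies within that span. When a further step of the class is taken up, the estimate of the barrier in the conductor-like model of acetonitrile is the value in the gas phase plus 1.7 kcal/mol, plus or minus 0.6 kcal/mol, the span's greatest distance from the median; that margin is on the change of medium alone. This step's barrier by the rule is 23.0 kcal/mol plus 1.7 kcal/mol, which is 24.7 kcal/mol; the calculation in the conductor-like model of acetonitrile gives 24.6 kcal/mol, a distance of 0.1 kcal/mol, inside the margin; had nothing been added, 1.6 kcal/mol would lie between the two.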